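A: Both paths start from one molecule, `Cl[C:8][CH2:2]C1CCC1`. Chlorine sits on C8, and C8 has one other bond, to C2. C2 holds two hydrogens, one of them H2, and the ring. The ring is a four-membered carbon ring, and it keeps all its bonds on both paths.

B: And the bonds that do change?

A: The list is the same on each path. H2-C8 forms. H2-C2 breaks. C2-C8 rises to a double bond. The chlorine stays where it is.

B: Then C8 ends with chlorine, the former H2 and the double bond, and C2 ends with one hydrogen, the ring and the double bond. If the bonds are shared, what separates the two paths?

A: The name of the alkene. One path is drawn `Cl[C:8][CH2:2]C1CCC1>>Cl/[CH:8]=[CH:2]\C1CCC1`, the other `Cl[C:8][CH2:2]C1CCC1>>Cl/[CH:8]=[CH:2]/C1CCC1`. In the Z-alkene the chlorine on C8 and the ring on C2 stand on the same side of C2-C8. In the E-alkene they stand on opposite sides.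

B: That leaves three open questions. What does each transition state look like, how high is each barrier from the shared reactant, and where do the two transition states part?

A: Two distances describe the moving hydrogen. H2-C2 is a bond in the reactant, and H2-C8 is a bond in the product. A word on terms, for the charges to come as well: by bond order is meant the Wiberg bond order in the IAO basis, by charge the IAO charge, at B3LYP-D3(BJ)/def2-SVP. On those two distances, the Z-alkene path comes first. In the optimised structure, H2-C2 at the Z-alkene transition state, 1.29 Å, is shorter than H2-C8, 1.35 Å.

B: And the E-alkene path, with the same pair of distances?

A: There the calculation finds that H2-C8 at the E-alkene transition state, 1.32 Å, and H2-C2, 1.31 Å, are about the same.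

B: Now the height of each barrier. What is the common zero, and which energy do we quote?

A: Barriers are counted from the reactant at its lowest located minimum; unless something else is named they are given in electronic energy, in the gas phase, at ωB97M-V/def2-TZVP//B3LYP-D3(BJ)/def2-SVP.

B: And the two values from that zero?

A: For the two shifts of H2, the barrier in electronic energy above the reactant at its lowest located minimum at ωB97M-V/def2-TZVP//B3LYP-D3(BJ)/def2-SVP in the gas phase on the E-alkene path, 8.8 kcal/mol, and that on the Z-alkene path, 8.0 kcal/mol, are about the same.

B: How wide is the gap between them, and does it name one path over the other?

A: In the calculation, the barrier in electronic energy above the reactant at its lowest located minimum at ωB97M-V/def2-TZVP//B3LYP-D3(BJ)/def2-SVP in the gas phase of the Z-alkene path and that of the E-alkene path lie 0.8 kcal/mol apart, which counts as about the same. The Z-alkene path and the E-alkene path lie too close to name a winner.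

B: Then let us look at the transition states themselves. Which features do they share?

A: The two paths are about the same in the H2-C8 distance, the H2-C2 distance, the charge on H2 and the charge on C8, all at the transition state. As for position along the path, the transition state is central in both paths.

B: C2 stands outside that list. What does it carry at each saddle point?

A: The calculation assigns a charge of -0.13 e on C2 at the Z-alkene transition state and a charge of -0.11 e on C2 at the E-alkene transition state.

B: The two products place the chlorine and the ring on the double bond in two ways. What is the energy of the whole step to each alkene?

A: For the step from start to finish, the reaction energy in electronic energy between the separate, relaxed molecules of the two sides at ωB97M-V/def2-TZVP//B3LYP-D3(BJ)/def2-SVP in the gas phase on the E-alkene path, -58.7 kcal/mol, and that on the Z-alkene path, -59.1 kcal/mol, are about the same.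

B: One more look: what do the barriers come to at the level that supplied the geometries?

A: There, the barrier in electronic energy above the reactant at its lowest located minimum at B3LYP-D3(BJ)/def2-SVP in the gas phase on the Z-alkene path, 8.6 kcal/mol, is lower than that on the E-alkene path, 10.4 kcal/mol.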